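I look at the reactant first: `[H]/N=[C:4](\C)[CH:6](C)[C:1](=O)[OH:5]`. C6 is the hub. It carries a methyl group, a hydrogen, the imine carbon C4 and the acid carbon C1. C4 has its own methyl group and a double bond to a nitrogen that bears one hydrogen. C1 has a carbonyl oxygen and the hydroxyl oxygen O5.

Now the products. One is `C[CH:6]=[C:1]=O`, which keeps C6 and C1. The other holds C4 and O5. I commit to the bond list. C4-O5 forms. C6-C4 breaks. C1-O5 breaks. The four atoms C4, C6, C1 and O5 make a ring of four at the saddle point. The hydroxyl group sits on C1 in the reactant and on C4 in the product.

Where is the fork? The bond list is identical in both channels. The difference lies in the drawn geometry about the carbon-nitrogen double bond of the second product. Channel 1 gives `[H]/N=C(/C)O`. Channel 2 gives `[H]/N=C(\C)O`.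

What would one expect from the drawings alone? The forecaster reasoned that channel 2 would carry the imine geometry through unchanged. It reasoned that the oxygen would simply take the place left by C6. The forecaster thought that channel 1 would need an inversion at nitrogen on top of the four-membered ring. It argued that this coupling should cost extra energy. The forecaster expected that channel 2 would have the lower barrier, with a gap to the other.

Now I need energies, and I fix the convention: what follows is electronic energy at B3LYP-D3/TZVP in the gas phase wherever nothing else is named, with each barrier counted from the reactant as the data set optimised it on its own. The energies are the RGD1 data set's own, at B3LYP-D3/TZVP; the set assigned each saddle point to its reaction with a trained classifier and reports no path followed from any of them at a DFT level; bond orders and charges are ours, at B3LYP-D3(BJ)/def2-SVP on the data set's geometries.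

On which barrier is which: the blind forecast that channel 2 would have the lower barrier does not hold: the barrier in electronic energy at B3LYP-D3/TZVP in the gas phase (above the reactant as the data set optimised it on its own) on channel 1, 75.6 kcal/mol, is lower than that on channel 2, 84.3 kcal/mol. I take the difference next: the barrier in electronic energy at B3LYP-D3/TZVP in the gas phase (above the reactant as the data set optimised it on its own) of channel 2 lies 8.7 kcal/mol above that of channel 1. On the size of the gap: the blind forecast of 4.0 kcal/mol for the gap by which channel 2 would lie below the other, both barriers taken in electronic energy at B3LYP-D3/TZVP in the gas phase (above the reactant as the data set optimised it on its own), came out 12.7 kcal/mol too large. The calculation gives a ranking: channel 1 is favoured over channel 2, of the channels that the data set holds from this reactant.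

Do the product sides tell the channels apart? The calculation says that the reaction energy in electronic energy at B3LYP-D3/TZVP in the gas phase (between the molecules of the two sides, each as the data set optimised it on its own) on channel 1, 29.5 kcal/mol, and that on channel 2, 29.5 kcal/mol, are about the same.

I turn to the saddle points themselves. A word on terms: by bond order is meant the Wiberg bond order in the IAO basis, by charge the IAO charge, at B3LYP-D3(BJ)/def2-SVP on the data set's geometries. On their position: the transition state is central in both channels. On the overall degree of change: the two channels are about the same in the mean share of their change in bond order that the three forming and breaking bonds have made and the synchronicity, all at the transition state.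

Next, bond against bond in channel 1: at the transition state of channel 1, C4-O5 is less advanced than C6-C4, and C6-C4 is further along than C1-O5 at the transition state of channel 1. I put the same question to channel 2: C6-C4 is further along than C4-O5 at the transition state of channel 2, and at the transition state of channel 2, C1-O5 is less advanced than C6-C4.

Charges remain. Around the ring the calculation finds a charge of 0.35 e on C4 at the transition state of channel 1, a charge of -0.33 e on C6 and a charge of 0.42 e on C1. For the other channel it finds a charge of 0.33 e on C4 at the transition state of channel 2, a charge of -0.31 e on C6 and a charge of 0.44 e on C1. I finish with the migrating oxygen: the charge on O5 at the transition state of channel 1, -0.48 e, is more negative than that at the transition state of channel 2, -0.45 e.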